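The bonds to be made and broken can be read from `O=[C:5]=[CH:1]/[CH:2]=[C:9](/Oc1ccccc1)[CH:8]=[CH2:6]>>O=[C:5]1[CH2:6][CH:8]=[C:9](Oc2ccccc2)[CH:2]=[CH:1]1`. One bond forms, C5-C6, joining the central carbon of the ketene unit to the methylene end of the chain. C5-C1 drops to a single bond, C2-C9 drops to a single bond and C8-C6 drops to a single bond, while C1-C2 rises to a double bond and C9-C8 rises to a double bond. Nothing breaks outright: the phenoxy group stays on C9 and the oxygen stays on C5. The drawn product carries a ring of six carbon atoms, with the carbonyl group as one of its members. As drawn, from left to right, this step is a six-electron ring closure of a dienylketene to a cyclohexa-2,4-dienone.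

How high is the saddle point that separates the two minima? And how far does that figure depend on what is meant by the barrier: which kind of energy is quoted, and at which level of theory? One convention has to come first: unless something else is named, an energy here is an electronic energy at ωB97M-V/def2-TZVP on geometries from B3LYP-D3(BJ)/def2-SVP in the gas phase, and a barrier is counted from the minimum at the reactant end of the path. For this step the calculation finds an 11.8 kcal/mol barrier in electronic energy above the minimum at the reactant end of the path at ωB97M-V/def2-TZVP//B3LYP-D3(BJ)/def2-SVP in the gas phase.

One rung up the ladder of energies, the step has an 11.6 kcal/mol barrier in electronic energy with zero-point energy above the minimum at the reactant end of the path at ωB97M-V/def2-TZVP//B3LYP-D3(BJ)/def2-SVP in the gas phase. The following rung carries a 10.8 kcal/mol barrier in enthalpy above the minimum at the reactant end of the path at ωB97M-V/def2-TZVP//B3LYP-D3(BJ)/def2-SVP in the gas phase, and the one after it a 12.7 kcal/mol barrier in free energy (harmonic, 1 atm) above the minimum at the reactant end of the path at ωB97M-V/def2-TZVP//B3LYP-D3(BJ)/def2-SVP in the gas phase. The treatment of low modes after Grimme gives each vibration an entropy between that of a harmonic oscillator and that of a free rotor, closer to the rotor the softer the vibration, while zero-point energy and enthalpy stay harmonic. That treatment gives the step a 12.5 kcal/mol barrier in free energy (low modes after Grimme, 1 atm) above the minimum at the reactant end of the path at ωB97M-V/def2-TZVP//B3LYP-D3(BJ)/def2-SVP in the gas phase. A change of standard state is the final rung, and it carries a 12.7 kcal/mol barrier in free energy (harmonic, 1 M) above the minimum at the reactant end of the path at ωB97M-V/def2-TZVP//B3LYP-D3(BJ)/def2-SVP in the gas phase. Beside it stands a 12.5 kcal/mol barrier in free energy (low modes after Grimme, 1 M) above the minimum at the reactant end of the path at ωB97M-V/def2-TZVP//B3LYP-D3(BJ)/def2-SVP in the gas phase.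

The same three structures can also be handed to other levels of theory. Side by side, keeping the structures of the saddle point and of the minima on both sides as B3LYP-D3(BJ)/def2-SVP gave them, the barrier in electronic energy above the minimum at the reactant end of the path in the gas phase is 8.0 kcal/mol at B3LYP-D3(BJ)/def2-SVP, 8.1 kcal/mol at B3LYP/6-31G(d), 7.1 kcal/mol at PBE0-D3(BJ)/def2-SVP and 11.8 kcal/mol at ωB97M-V/def2-TZVP. Pair by pair, set against B3LYP-D3(BJ)/def2-SVP, B3LYP/6-31G(d)//B3LYP-D3(BJ)/def2-SVP moves the barrier, counted from the minimum at the reactant end of the path, by 0.1 kcal/mol, which counts as about the same, both in electronic energy in the gas phase. In the same way, set against B3LYP-D3(BJ)/def2-SVP, PBE0-D3(BJ)/def2-SVP//B3LYP-D3(BJ)/def2-SVP moves the barrier, counted from the minimum at the reactant end of the path, by 1.0 kcal/mol, which counts as about the same, both in electronic energy in the gas phase.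

Where does the step lead, once the ring is closed? The step ends with a -30.1 kcal/mol reaction energy in electronic energy between the minima at the two ends of the path at ωB97M-V/def2-TZVP//B3LYP-D3(BJ)/def2-SVP in the gas phase. It also shows a -29.2 kcal/mol reaction energy in electronic energy between the minima at the two ends of the path at B3LYP-D3(BJ)/def2-SVP in the gas phase.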